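The first thought on seeing the structures would go to the ring on the left-hand side of the reaction. That reaction, as drawn, is `C[C@@H:5]1[CH:2]=[C:9](C(=O)C(F)(F)F)[CH2:8][N:7]=[N:4]1>>C/[CH:5]=[CH:2]\[C:9](C(=O)C(F)(F)F)=[CH2:8].[N:7]#[N:4]`. As drawn, from left to right, this step is a retro-Diels-Alder loss of dinitrogen from a 3,6-dihydropyridazine to a diene.

The reactant has a six-membered ring. Its atoms run C5, C2, C9, C8, N7, N4 and back to C5. C5 carries the methyl group, C9 carries the trifluoroacetyl group, and C8 is the methylene of the ring. On the right stand dinitrogen and an open chain of the same four ring carbons, with C8 now a terminal methylene. Reading the two sides against each other, C5-N4 and C8-N7 break, C5-C2 and C9-C8 rise to double bonds, C2-C9 drops to a single bond, and N7-N4 rises to a triple bond.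

The forecaster pictured both carbon-nitrogen bonds breaking at once. It reasoned that six electrons would move in a closed loop. The forecaster argued that the step should therefore be thermally allowed. The forecaster reasoned that the loss of a very stable dinitrogen molecule and the formation of a conjugated diene would supply a strong driving force. Further conjugation with the ketone on C9 should lower the barrier. The forecaster judged the extrusion to be easy and guessed a value for the barrier on that ground. The methyl group on C5 was thought to help that carbon carry partial positive character. The forecaster expected C5-N4 to be the longer of the two stretching bonds at the saddle point. A strongly exothermic step should reach its saddle point before the midpoint, with the ring still recognisable. The forecaster concluded that the transition state would be early.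

Energies come first. Barriers are counted from the reactant at its lowest located minimum; unless something else is named they are given in electronic energy, in the gas phase, at M06-2X/def2-TZVP//B3LYP-D3(BJ)/def2-SVP. Between the two sides of the reaction, the calculation arrives at a reaction energy in electronic energy between the separate, relaxed molecules of the two sides at M06-2X/def2-TZVP//B3LYP-D3(BJ)/def2-SVP in the gas phase that comes to -34.0 kcal/mol. The climb to the saddle point comes next, beginning with the effect of a continuum medium. Going from the gas phase to the SMD (solvation model based on density) continuum model of toluene at B3LYP-D3(BJ)/def2-SVP, in electronic energy, raises the barrier, counted from the reactant at its lowest located minimum, by 1.4 kcal/mol. For the polar medium, going from the gas phase to the SMD (solvation model based on density) continuum model of acetonitrile at B3LYP-D3(BJ)/def2-SVP, in electronic energy, raises the barrier, counted from the reactant at its lowest located minimum, by 2.7 kcal/mol. Back in the gas phase, several functionals can be set side by side: the barrier in electronic energy above the reactant at its lowest located minimum in the gas phase, always with the saddle point and the minima on both sides as optimised at B3LYP-D3(BJ)/def2-SVP, comes to 12.0 kcal/mol at B3LYP-D3(BJ)/def2-SVP, 11.5 kcal/mol at B3LYP-D3(BJ)/6-31G(d), 16.2 kcal/mol at ωB97M-V/def2-TZVP, 16.7 kcal/mol at ωB97X-D/6-311+G(d,p) and 14.9 kcal/mol at M06-2X/def2-TZVP. The blind forecast of 25.0 kcal/mol for the barrier in electronic energy above the reactant at its lowest located minimum at M06-2X/def2-TZVP//B3LYP-D3(BJ)/def2-SVP in the gas phase came out 10.1 kcal/mol too high.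

The geometry of the two breaking bonds is the next question. The bond at the carbon that bears the methyl group spans a C5-N4 distance of 1.51 Å at the reactant end of the path and a C5-N4 distance of 1.97 Å at the transition state. The forecast of 2.20 Å for C5-N4 came out 0.23 Å too long. The bond at the methylene carbon of the ring spans a C8-N7 distance of 1.50 Å at the reactant end of the path and a C8-N7 distance of 1.72 Å at the transition state. The forecast of 2.08 Å for C8-N7 came out 0.36 Å too long.

Distances describe only part of the reorganisation, and the electron count of each bond comes in now. The bond orders are of Wiberg's kind, in the IAO basis and the charges are IAO charges, at B3LYP-D3(BJ)/def2-SVP. The two carbon-nitrogen bonds carry C5-N4 with a bond order of 0.48 at the transition state and C8-N7 with a bond order of 0.66. Three other bonds of the ring stand at C5-C2 with a bond order of 1.33, C9-C8 with a bond order of 1.19 and N7-N4 with a bond order of 2.37. The ring also holds C2-C9 with a bond order of 1.46. On the nitrogen atoms, the calculation has N7 with a charge of -0.09 e at the reactant end of the path and N7 with a charge of -0.03 e at the transition state, and for the other nitrogen N4 with a charge of -0.09 e at the reactant end of the path and N4 with a charge of -0.05 e at the transition state.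

What remains is the position of the saddle point along the path. The path has a single stage. C5-N4 has covered 49% of the way to its product bond order at the transition state, and C8-N7 has covered 32% of the way to its product bond order. The two breaking bonds have made 40% of their change in bond order on average. The two bonds have a synchronicity of 0.79 at the transition state. The blind forecast that the transition state would be early does not hold: the saddle point is central.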